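`[CH3:5][OH:7].COC[C:2](c1ccc(C(F)(F)F)cc1)=[O:8]>>[CH2:5]=[O:7].COC[C@@H:2](c1ccc(C(F)(F)F)cc1)[OH:8]`

`[CH3:5][OH:7].COC[C:2](c1cccc(Cl)c1)=[O:8]>>[CH2:5]=[O:7].COC[C@H:2](c1cccc(Cl)c1)[OH:8]`

As drawn, from left to right, either reaction is an uncatalysed transfer of two hydrogens from an alcohol to a carbonyl group.

The single change between the two structures is the aryl group on C2: the 4-(trifluoromethyl)phenyl member carries a trifluoromethyl group para to the ring carbon bonded to C2, and the 3-chlorophenyl member carries a chlorine atom meta to that ring carbon. The aryl group is bonded directly to C2, a reacting atom at which a new bond forms; the trifluoromethyl group and the chlorine atom stand on the ring, away from the reacting atoms, and neither takes part in a bond that changes. Everything else is the same in the two members. The alcohol in both is methanol, with C5 bearing H5 and two other hydrogens, and O7 bearing H7. The other reactant is a ketone: C2 is its carbonyl carbon, double-bonded to O8, and besides the aryl group it bears a methoxymethyl group. Two bonds form and two break in each reaction. On the carbon side, H5-C5 breaks and H5-C2 forms. On the oxygen side, O7-H7 breaks and H7-O8 forms. C5-O7 rises to a double bond, and C2-O8 drops to a single bond. The products are formaldehyde, from C5 and O7, and a secondary alcohol, in which C2 carries the former H5, the hydroxyl group of O8 and the former H7, the methoxymethyl group and the aryl ring. C2 is a stereocentre there, drawn in each product with one configuration.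

A barrier means, for both members, the height above the separated molecules; one set of geometries, from the gas phase, serves both media; at 1.0 kcal/mol or less a gap counts as too close to call; the numbers compared are electronic energies at B3LYP-D3(BJ)/def2-SVP. The 4-(trifluoromethyl)phenyl member's barrier stands at 23.6 kcal/mol and the 3-chlorophenyl member's at 22.1 kcal/mol in the gas phase: the two lie 1.5 kcal/mol apart, and the 3-chlorophenyl member has the lower barrier. For the 4-(trifluoromethyl)phenyl member the barrier in a conductor-like polarizable continuum model of toluene is 24.8 kcal/mol, for the 3-chlorophenyl member it is 23.6 kcal/mol: the two lie 1.2 kcal/mol apart, and the 3-chlorophenyl member has the lower barrier. Set against the gas phase, the conductor-like model of toluene moves the 4-(trifluoromethyl)phenyl member's barrier by +1.2 kcal/mol and the 3-chlorophenyl member's by +1.5 kcal/mol; the gap between the two, counted as the 3-chlorophenyl member's barrier less the 4-(trifluoromethyl)phenyl member's, changes from -1.5 kcal/mol to -1.2 kcal/mol, by 0.3 kcal/mol. With 250 pairs of 226 reactions of this class counted, a barrier's move has a median size of 1.4 kcal/mol, a gap's move one of 0.2 kcal/mol, and eight of ten gaps move by no more than 0.5 kcal/mol; the order that is called in the gas phase, in 136 pairs, stands in the conductor-like model of toluene in 121, is turned round in none and is too close to call in 15; this pair is among those counted. As for a further pair of this class, the gap in the gas phase carries over to the conductor-like model of toluene as it is, within 0.5 kcal/mol in eight cases of ten; the barriers themselves move at least twice as far: 1.4 kcal/mol in the median against 0.2 kcal/mol; these numbers leave aside how near the continuum model comes to the truth. Here the gap moves by 0.3 kcal/mol, which is within the allowance of 0.5 kcal/mol; the 3-chlorophenyl member has the lower barrier in the gas phase and in the conductor-like model of toluene alike: the order holds.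

How often such an estimate holds was counted on some computed cases of the class; for further cases it may hold less often.

The gas-phase barriers are better taken from ωB97M-V/def2-TZVP, which on the same geometries gives 32.2 kcal/mol for the 4-(trifluoromethyl)phenyl member and 30.8 kcal/mol for the 3-chlorophenyl member.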